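Notes to self on `C=C[C:2]#[N+:4][O-:9].CS[CH:3]=[CH2:8]>>C=C[C:2]1=[N:4][O:9][CH2:8][C@H:3]1SC`. Reading the drawings: the nitrile oxide `C=C[C:2]#[N+:4][O-:9]` has a vinyl group on C2, and C2 is joined to N4, which bears O9. The alkene `[CH2:8]=[CH:3]SC` has a methylthio group on C3, while C8 is a plain methylene end. C2-C3 forms and O9-C8 forms in the same step, so the product `C=CC1=NOC[C@H]1SC` has a ring of five atoms in which the carbon with the methylthio group sits next to the carbon with the vinyl group.

The forecaster reasoned that the vinyl group stabilises the dipole by conjugation and should push the barrier up somewhat. It reasoned that the methylthio group should make the alkene a good nucleophilic partner for the dipole carbon, which would bring the barrier down. For the reaction energy, the forecaster argued that trading two pi bonds for two new sigma bonds should release a great deal of energy, and it thought that losing the vinyl conjugation with the triple bond would cost a bit, a mistaken premise, since the vinyl group stays conjugated with the C=N bond in the product.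

Convention for the numbers: what follows is electronic energy at ωB97M-V/def2-TZVP on geometries from B3LYP-D3(BJ)/def2-SVP in the gas phase wherever nothing else is named, with each barrier counted from the separated molecules. For the saddle point the calculation gives a barrier in electronic energy above the separated molecules at ωB97M-V/def2-TZVP//B3LYP-D3(BJ)/def2-SVP in the gas phase that comes to 16.4 kcal/mol. On the height of the barrier, the blind forecast of 13.0 kcal/mol for the barrier in electronic energy above the separated molecules at ωB97M-V/def2-TZVP//B3LYP-D3(BJ)/def2-SVP in the gas phase came out 3.4 kcal/mol too low. The blind forecast of -45.0 kcal/mol for the reaction energy in electronic energy between the separate, relaxed molecules of the two sides at ωB97M-V/def2-TZVP//B3LYP-D3(BJ)/def2-SVP in the gas phase came out 3.5 kcal/mol too high.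

Now the same saddle point in the other kinds of energy. Zero-point energy is the vibrational energy that a molecule keeps even in its lowest vibrational state. As the opening correction, going from electronic energy to electronic energy with zero-point energy at B3LYP-D3(BJ)/def2-SVP in the gas phase moves the barrier, counted from the separated molecules, by 0.9 kcal/mol, which counts as about the same. Next, going from electronic energy to enthalpy at B3LYP-D3(BJ)/def2-SVP in the gas phase moves the barrier, counted from the separated molecules, by 0.3 kcal/mol, which counts as about the same. The free energy is another matter: going from electronic energy to free energy (harmonic, 1 atm) at B3LYP-D3(BJ)/def2-SVP in the gas phase raises the barrier, counted from the separated molecules, by 13.4 kcal/mol. That leaves a barrier in free energy (harmonic, 1 atm) above the separated molecules at ωB97M-V/def2-TZVP//B3LYP-D3(BJ)/def2-SVP in the gas phase that comes to 29.8 kcal/mol. With the low modes treated differently I get a barrier in free energy (low modes after Grimme, 1 atm) above the separated molecules at ωB97M-V/def2-TZVP//B3LYP-D3(BJ)/def2-SVP in the gas phase that comes to 30.2 kcal/mol. Changing the standard state of the harmonic value yields a barrier in free energy (harmonic, 1 M) above the separated molecules at ωB97M-V/def2-TZVP//B3LYP-D3(BJ)/def2-SVP in the gas phase that comes to 27.9 kcal/mol. With both changes made, the entry to remember is a barrier in free energy (low modes after Grimme, 1 M) above the separated molecules at ωB97M-V/def2-TZVP//B3LYP-D3(BJ)/def2-SVP in the gas phase that comes to 28.4 kcal/mol.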